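`Cl/[CH:6]=[CH:3]/[CH:7]=[CH2:5].O=C(C(F)(F)F)[CH:4]=[CH2:9]`

Six carbon atoms carry every change in this step: C5, C7, C3 and C6 of the diene `[CH2:5]=[CH:7]/[CH:3]=[CH:6]/Cl`, and C4 and C9 of its partner `[CH2:9]=[CH:4]C(=O)C(F)(F)F`. At the saddle point these reacting atoms form a ring of six, with the diene s-cis and the approach endo.

What do the drawn structures demand? C5-C4 forms and C6-C9 forms, and these two new bonds close the cyclohexene `O=C([C@@H:4]1[CH2:5][CH:7]=[CH:3][C@H:6](Cl)[CH2:9]1)C(F)(F)F`. C7-C3 rises to a double bond. C5-C7 drops to a single bond, C3-C6 drops to a single bond, and C4-C9 drops to a single bond. The chlorine stays on C6, and the trifluoroacetyl group stays on C4. With labels, the whole step is `Cl/[CH:6]=[CH:3]/[CH:7]=[CH2:5].O=C(C(F)(F)F)[CH:4]=[CH2:9]>>O=C(C(F)(F)F)[C@@H:4]1[CH2:5][CH:7]=[CH:3][C@H:6](Cl)[CH2:9]1`.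

Where do the geometries come from, and how are the energies counted? The saddle point and the minima on both sides were optimised once, and every other level is a single point on those structures. Throughout, the level is B3LYP-D3(BJ)/def2-SVP in the gas phase and the energies are given in electronic energy, unless something else is named; a barrier is counted from the separated molecules.

How high is the climb at the geometry's own level? For the saddle point the optimisation yields a barrier in electronic energy above the separated molecules at B3LYP-D3(BJ)/def2-SVP in the gas phase that comes to 6.5 kcal/mol. What does ring closure return? Across the step stands a -47.2 kcal/mol reaction energy in electronic energy between the separate, relaxed molecules of the two sides at B3LYP-D3(BJ)/def2-SVP in the gas phase.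

What does the next hybrid with the same basis set give? The single points yield a barrier in electronic energy above the separated molecules at PBE0-D3(BJ)/def2-SVP//B3LYP-D3(BJ)/def2-SVP in the gas phase that comes to 4.9 kcal/mol. Set against the geometry's own level, in electronic energy in the gas phase, the change from B3LYP-D3(BJ)/def2-SVP to PBE0-D3(BJ)/def2-SVP//B3LYP-D3(BJ)/def2-SVP lowers the barrier, counted from the separated molecules, by 1.6 kcal/mol. For the two sides of the step, this level has a -56.5 kcal/mol reaction energy in electronic energy between the separate, relaxed molecules of the two sides at PBE0-D3(BJ)/def2-SVP//B3LYP-D3(BJ)/def2-SVP in the gas phase.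

What remains is the level that differs in both its parts. Here the calculation finds a barrier in electronic energy above the separated molecules at M06-2X/6-311+G(d,p)//B3LYP-D3(BJ)/def2-SVP in the gas phase that comes to 10.3 kcal/mol. For the product side it has a -48.0 kcal/mol reaction energy in electronic energy between the separate, relaxed molecules of the two sides at M06-2X/6-311+G(d,p)//B3LYP-D3(BJ)/def2-SVP in the gas phase. How does this barrier stand against the one of the optimisation? As for that, in electronic energy in the gas phase, the change from B3LYP-D3(BJ)/def2-SVP to M06-2X/6-311+G(d,p)//B3LYP-D3(BJ)/def2-SVP raises the barrier, counted from the separated molecules, by 3.8 kcal/mol.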